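`CC(=O)[CH:1]=[N+:8]=[N-:9].c1coc(C[C:5]#[CH:7])n1>>CC(=O)[C@H:1]1[N:8]=[N:9][CH:7]=[C:5]1Cc1ncco1`

`[CH2:1]=[N+:8]=[N-:9].c1coc(C[C:5]#[CH:7])n1>>c1coc(C[C:5]2=[CH:7][N:9]=[N:8][CH2:1]2)n1`

The two reactions shown share their class: either one, taken from left to right as drawn, is a 1,3-dipolar cycloaddition of a diazo compound to an alkyne.

Both reactions use the same alkyne, and in both its C5-C7 triple bond meets the three-atom diazo chain C1, N8, N9. The left-hand side of the acetyl member holds that alkyne and a diazo compound with one hydrogen and an acetyl group on C1. The left-hand side of the hydrogen member holds the alkyne and diazomethane, with two hydrogens on C1. The right-hand side of each member is one neutral molecule, built on a five-membered ring of C1, N8, N9, C7 and C5. C1-C5 and N9-C7 are the two new bonds. No link between two atoms is gone altogether, but C1-N8 drops to a single bond, and C5-C7, triple on the left, is a double bond on the right. The plus charge on N8 and the minus charge on N9 of the left-hand side are gone.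

The one changed group is the acetyl group, which stands where the hydrogen member has its second hydrogen. It sits directly on C1, an atom whose bonds change: on the diazo carbon on the left, and on the ring carbon between N8 and C5 on the right.

One definition serves both members: right-hand side less left-hand side, taken between the separate, relaxed molecules of the two sides; two reaction energies within 1.0 kcal/mol of each other are too close to call; otherwise the more negative one is named as the lower; neither the level nor the medium changes: each number is a reaction energy at B3LYP-D3(BJ)/def2-SVP in the gas phase; structures are not part of the comparison: reactants and products are those of B3LYP-D3(BJ)/def2-SVP, and so are the harmonic frequencies; a molecule's zero-point-corrected energy takes in, beside the electronic energy, the energy that its harmonic vibrations keep at absolute zero.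

In electronic energy the reaction energy of the acetyl member is -51.7 kcal/mol and that of the hydrogen member -56.7 kcal/mol; the hydrogen member's reaction energy is the lower of the two, by 5.0 kcal/mol.

In the zero-point-corrected energy, -47.3 kcal/mol is computed as the reaction energy of the acetyl member, -51.2 kcal/mol as that of the hydrogen member; the difference comes to 3.9 kcal/mol, and the lower value belongs to the hydrogen member.

Run the hydrogen member's reaction forwards and the acetyl member's backwards, on paper: the energy of that exchange is the hydrogen member's reaction energy less the acetyl member's.

The shifts from electronic energy to the zero-point-corrected energy are +4.4 kcal/mol (the acetyl member) and +5.5 kcal/mol (the hydrogen member); that takes the difference from -5.0 kcal/mol to -3.9 kcal/mol: a change of 1.1 kcal/mol.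

Within the class (329 counted pairs from 315 reactions), this change of the kind of energy shifts a reaction energy by 4.7 kcal/mol and the difference within a pair by 0.2 kcal/mol, median sizes; in eight pairs out of ten the difference changes by at most 0.5 kcal/mol; for the 261 pairs that can be ranked in electronic energy, the ranking in the zero-point-corrected energy is the same in 257, reversed in none and too close to call in 4; this pair was itself counted.

Looking ahead to the next pair of this class, take the difference in the zero-point-corrected energy to be its value in electronic energy: within 0.5 kcal/mol of that value eight times out of ten; the lower member stays the lower in 257 of 261 pairs that can be ranked; for a single reaction energy the median shift is 4.7 kcal/mol, two times the difference's 0.2 kcal/mol or more; the counts compare one setting with the other and give no verdict on the harmonic treatment.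

Carried over unchanged, this pair's difference would be off by 1.1 kcal/mol, outside the 0.5 kcal/mol allowed; the ranking is the same both times: the hydrogen member lies lower in electronic energy and in the zero-point-corrected energy.

How often such an estimate holds was counted on some computed cases of the class; for further cases it may hold less often.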